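`C[CH:6](C)[C:7]1([N+:5](C)(C)[O-:1])CCC1`

The reactant is built on a four-membered carbon ring, and one ring atom carries both substituents. That atom is C7. On it sits N5, formally positive, with two methyl groups and O1, which is formally negative. Also on C7 sits C6, which holds two methyl groups and H6. The step as drawn is `C[CH:6](C)[C:7]1([N+:5](C)(C)[O-:1])CCC1>>C[C:6](C)=[C:7]1CCC1.C[N:5](C)[OH:1]`.

Which bonds change? H6 moves from C6 to O1, so the H6-O1 bond forms and the H6-C6 bond breaks. The C7-N5 bond breaks in the same step, and the C6-C7 bond rises to a double bond. N5 and O1 stay bonded in the product that carries H6.

As drawn, from left to right, this step is a Cope elimination.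

How high is the barrier of this step? And what does that number depend on: where the count starts, which level, which medium?

For the count, unless something else is named, barriers are counted from the reactant at its lowest located minimum and given in electronic energy, in the gas phase, at ωB97M-V/def2-TZVP//B3LYP-D3(BJ)/def2-SVP. The calculation gives a 27.0 kcal/mol barrier in electronic energy above the reactant at its lowest located minimum at ωB97M-V/def2-TZVP//B3LYP-D3(BJ)/def2-SVP in the gas phase.

Is there another place to start? The path has a minimum at its reactant end, and that minimum is a starting point of its own. Taken from there, the saddle point stands at a 25.2 kcal/mol barrier in electronic energy above the minimum at the reactant end of the path at ωB97M-V/def2-TZVP//B3LYP-D3(BJ)/def2-SVP in the gas phase.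

What do other levels give for the same structures? On the geometries optimised at B3LYP-D3(BJ)/def2-SVP, the saddle point's and those of the minima on both sides, the barrier in electronic energy above the reactant at its lowest located minimum in the gas phase comes to 16.6 kcal/mol at B3LYP-D3(BJ)/def2-SVP, 28.1 kcal/mol at M06-2X/def2-TZVP, 24.7 kcal/mol at ωB97X-D/6-311+G(d,p) and 27.0 kcal/mol at ωB97M-V/def2-TZVP.

How does each of these compare with the level of the geometries? For the first pair, from B3LYP-D3(BJ)/def2-SVP to M06-2X/def2-TZVP//B3LYP-D3(BJ)/def2-SVP the barrier, counted from the reactant at its lowest located minimum, rises by 11.5 kcal/mol; both barriers are in electronic energy in the gas phase. For the second pair, from B3LYP-D3(BJ)/def2-SVP to ωB97X-D/6-311+G(d,p)//B3LYP-D3(BJ)/def2-SVP the barrier, counted from the reactant at its lowest located minimum, rises by 8.1 kcal/mol; both barriers are in electronic energy in the gas phase.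

What does a surrounding continuum do to the barrier? Two solvents were treated, each with two models. The barrier, counted from the reactant at its lowest located minimum, rises by 4.1 kcal/mol on the way from the gas phase into a conductor-like polarizable continuum model of acetonitrile, at B3LYP-D3(BJ)/def2-SVP, in electronic energy. With the second model of that solvent, the barrier, counted from the reactant at its lowest located minimum, rises by 2.9 kcal/mol on the way from the gas phase into the SMD (solvation model based on density) continuum model of acetonitrile, at B3LYP-D3(BJ)/def2-SVP, in electronic energy. Turning to the other solvent, the barrier, counted from the reactant at its lowest located minimum, rises by 2.2 kcal/mol on the way from the gas phase into a conductor-like polarizable continuum model of toluene, at B3LYP-D3(BJ)/def2-SVP, in electronic energy. In its second model, the barrier, counted from the reactant at its lowest located minimum, moves by 0.9 kcal/mol on the way from the gas phase into the SMD (solvation model based on density) continuum model of toluene, at B3LYP-D3(BJ)/def2-SVP, in electronic energy: the two values count as about the same.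

Where does the step lead?

The step shows a -11.8 kcal/mol reaction energy in electronic energy between the minima at the two ends of the path at B3LYP-D3(BJ)/def2-SVP in the gas phase.

It shows a -7.9 kcal/mol reaction energy in electronic energy between the minima at the two ends of the path at ωB97M-V/def2-TZVP//B3LYP-D3(BJ)/def2-SVP in the gas phase.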